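`COC(=O)[C:2](C(C)=O)=[N+:5]=[N-:3].C[C:9]#[C:6]c1ncco1`

Five atoms form the ring in which the bonds change: C2, N5 and N3 come from the diazo compound, C6 and C9 from the alkyne. The reaction as drawn is `COC(=O)[C:2](C(C)=O)=[N+:5]=[N-:3].C[C:9]#[C:6]c1ncco1>>COC(=O)[C@:2]1(C(C)=O)[N:5]=[N:3][C:6](c2ncco2)=[C:9]1C`. As drawn, from left to right, this step is a 1,3-dipolar cycloaddition of a diazo compound to an alkyne. In the diazo compound, C2 carries a methyl ester group and an acetyl group, and it is bonded to N5, which in turn is bonded to the terminal atom N3; as drawn, N5 has the formal positive charge and N3 the formal negative charge. In the alkyne, C9 carries a methyl group and C6 carries an oxazole ring, bonded through the ring carbon that lies between the ring nitrogen and the ring oxygen. The triple bond C9-C6 joins the two. Two bonds form: C2-C9 and N3-C6. Each end of the three-atom diazo unit thereby takes one end of the alkyne, with C2 on the methyl-bearing C9 and N3 on the oxazole-bearing C6. In the same step, C2-N5 drops to a single bond and C9-C6 becomes a double bond. The drawn product is a five-membered ring with a double bond between N5 and N3 and another between C6 and C9. C2 stands in it as a ring carbon that still bears both the ester group and the acetyl group, and the formal charges of the diazo unit are gone.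

What is open concerns the position of the transition state along the path and its height. In what follows, energies are given in electronic energy at B3LYP-D3(BJ)/def2-SVP in the gas phase and a barrier is counted from the complex of the two partners, unless something else is named. Likewise, by bond order is meant the Wiberg bond order in the IAO basis. The path runs in one stage. Along the path, the pairs to watch are C2 with C9 and N3 with C6: the point at 27% of the stretch of the path in which the bonds change has an electronic energy at B3LYP-D3(BJ)/def2-SVP in the gas phase of 27.4 kcal/mol above the complex of the two partners, with 2.41 Å for C2-C9 (bond order 0.18), 2.26 Å for N3-C6 (0.21). Where does the transition state lie? The transition state lies at 37% of the stretch of the path in which the bonds change. How far have the bond changes come there? Judged by how far the bond changes have come at the transition state, 28% on average (under 40% early, over 60% late), the transition state is early; the per cent of the stretch says where it lies on the way, which is another measure. How high does the transition state stand? The calculation gives a barrier of 28.4 kcal/mol at B3LYP-D3(BJ)/def2-SVP in the gas phase, in electronic energy, above the complex of the two partners. Beside it stands a barrier of 29.7 kcal/mol at ωB97M-V/def2-TZVP//B3LYP-D3(BJ)/def2-SVP in the gas phase, in electronic energy, above the complex of the two partners. Beyond the transition state, C2-C9 and N3-C6 are the bonds to read again: the point at 51% of the stretch of the path in which the bonds change has an electronic energy at B3LYP-D3(BJ)/def2-SVP in the gas phase of 25.8 kcal/mol above the complex of the two partners, with 2.13 Å for C2-C9 (bond order 0.46), 2.01 Å for N3-C6 (0.51). The path goes on beyond the point at 51% of that stretch: the energy there is still 57.0 kcal/mol above the minimum at the product end of the path. The step as a whole has a reaction energy of -31.2 kcal/mol at B3LYP-D3(BJ)/def2-SVP in the gas phase, in electronic energy, between the minima at the two ends of the path.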